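Let us put the step on the board: `C1COC(/[CH:8]=[CH:4]/[CH:9]=[CH:10]\[CH:5]=[CH:11]/[CH:7]=[CH2:1])O1>>C1COC([C@H:8]2[CH2:1]\[CH:7]=[CH:11]/[CH:5]=[CH:10]\[CH:9]=[CH:4]/2)O1`. C8 carries a five-membered ring holding two oxygen atoms, and a double bond joins C8 to C4. C1, at the other end of the chain, is a methylene end, double-bonded to C7. C1-C8 is the new bond. The drawn product has a ring of eight carbon atoms. Along the chain, C7-C11, C5-C10 and C9-C4 each rise to a double bond, while C1-C7, C11-C5, C10-C9 and C4-C8 each drop to a single bond.

The step drawn here, read from left to right, is an 8 pi electrocyclic ring closure of an octatetraene. The barrier is counted from the lowest conformer of the tetraene; the reactant end of the computed path is a coiled form of the chain that lies above that conformer, so a height counted from that end is smaller and is not the barrier of the reaction.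

So how high is the barrier, and which number do we mean when we say it? How far does that number move with the kind of energy, with the method, with the medium?

To fix our terms, here the level is ωB97M-V/def2-TZVP//B3LYP-D3(BJ)/def2-SVP in the gas phase, energies are told in electronic energy and a barrier is measured from the reactant at its lowest located minimum, save where something else is named. We start from the calculation's a barrier that comes to 16.6 kcal/mol in electronic energy above the reactant at its lowest located minimum at ωB97M-V/def2-TZVP//B3LYP-D3(BJ)/def2-SVP in the gas phase. Zero-point energy comes next, and we write down a barrier that comes to 17.0 kcal/mol in electronic energy with zero-point energy above the reactant at its lowest located minimum at ωB97M-V/def2-TZVP//B3LYP-D3(BJ)/def2-SVP in the gas phase. Enthalpy brings us to a barrier that comes to 16.1 kcal/mol in enthalpy above the reactant at its lowest located minimum at ωB97M-V/def2-TZVP//B3LYP-D3(BJ)/def2-SVP in the gas phase.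

The activation quantity that enters the rate of the step is the thermodynamic gap between the saddle point and the reactant at a chosen temperature and standard state. Here we have a barrier that comes to 18.4 kcal/mol in free energy (harmonic, 1 atm) above the reactant at its lowest located minimum at ωB97M-V/def2-TZVP//B3LYP-D3(BJ)/def2-SVP in the gas phase. Now we change how the low modes are handled, and the board shows a barrier that comes to 18.2 kcal/mol in free energy (low modes after Grimme, 1 atm) above the reactant at its lowest located minimum at ωB97M-V/def2-TZVP//B3LYP-D3(BJ)/def2-SVP in the gas phase. Then comes the standard state. The harmonic figure becomes a barrier that comes to 18.4 kcal/mol in free energy (harmonic, 1 M) above the reactant at its lowest located minimum at ωB97M-V/def2-TZVP//B3LYP-D3(BJ)/def2-SVP in the gas phase. The low-mode figure becomes a barrier that comes to 18.2 kcal/mol in free energy (low modes after Grimme, 1 M) above the reactant at its lowest located minimum at ωB97M-V/def2-TZVP//B3LYP-D3(BJ)/def2-SVP in the gas phase.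

What happens when we swap the method? With the saddle point and the minima on both sides kept as optimised at B3LYP-D3(BJ)/def2-SVP, the barrier in electronic energy above the reactant at its lowest located minimum in the gas phase comes to 12.6 kcal/mol at B3LYP-D3(BJ)/def2-SVP, 13.9 kcal/mol at B3LYP-D3(BJ)/def2-TZVP, 13.2 kcal/mol at PBE0-D3(BJ)/def2-TZVP and 16.6 kcal/mol at ωB97M-V/def2-TZVP. Taking the shifts one at a time, with B3LYP-D3(BJ)/def2-SVP as the reference, B3LYP-D3(BJ)/def2-TZVP//B3LYP-D3(BJ)/def2-SVP gives a barrier, counted from the reactant at its lowest located minimum, that is 1.3 kcal/mol higher, in electronic energy in the gas phase. Then, with B3LYP-D3(BJ)/def2-SVP as the reference, PBE0-D3(BJ)/def2-TZVP//B3LYP-D3(BJ)/def2-SVP moves the barrier, counted from the reactant at its lowest located minimum, by no more than 0.6 kcal/mol, in electronic energy in the gas phase: the two values count as about the same.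

Last comes the medium. For the first solvent, at B3LYP-D3(BJ)/def2-SVP, in electronic energy, a conductor-like polarizable continuum model of acetonitrile in place of the gas phase moves the barrier, counted from the reactant at its lowest located minimum, by 0.7 kcal/mol: the two values count as about the same. Beside it we place the second model, where at B3LYP-D3(BJ)/def2-SVP, in electronic energy, the SMD (solvation model based on density) continuum model of acetonitrile in place of the gas phase moves the barrier, counted from the reactant at its lowest located minimum, by 0.5 kcal/mol: the two values count as about the same. For the other solvent, at B3LYP-D3(BJ)/def2-SVP, in electronic energy, a conductor-like polarizable continuum model of toluene in place of the gas phase moves the barrier, counted from the reactant at its lowest located minimum, by 0.4 kcal/mol: the two values count as about the same. We finish the medium with the second model again, where at B3LYP-D3(BJ)/def2-SVP, in electronic energy, the SMD (solvation model based on density) continuum model of toluene in place of the gas phase moves the barrier, counted from the reactant at its lowest located minimum, by 0.4 kcal/mol: the two values count as about the same.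

And where does the step lead? The step has a -21.5 kcal/mol reaction energy in electronic energy between the minima at the two ends of the path at B3LYP-D3(BJ)/def2-SVP in the gas phase. It also has a -25.6 kcal/mol reaction energy in electronic energy between the minima at the two ends of the path at ωB97M-V/def2-TZVP//B3LYP-D3(BJ)/def2-SVP in the gas phase.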